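The ring of atoms in which the bonds change has five members in `CC/[CH:3]=[N+:6](/C)[CH2-:9].Cl[C:8]#[CH:7]>>CC[C@@H:3]1[N:6](C)[CH2:9][CH:7]=[C:8]1Cl`: C3, N6 and C9 of one molecule, C7 and C8 of the other. The molecule with three of these atoms is an open chain, with a double bond C3-N6, a formal positive charge on N6 and a formal negative charge on C9. C3 bears an ethyl group and one hydrogen, N6 a methyl group, and C9 two hydrogens. The other molecule is chloroethyne, with a triple bond C8-C7, chlorine on C8 and hydrogen on C7. C3-C8 forms between the substituted ends of the two molecules, and C9-C7 forms between their unsubstituted ends. C3-N6 drops to a single bond, and C8-C7 becomes a double bond. In the product the five atoms make up one new ring, C3 is a saturated carbon bearing four different groups, and N6 and C9 carry no formal charge.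

We have computed 33 reactions of this reaction's class ourselves and counted them into a card (a summary in numbers, counted over reactions of one class); as drawn, each of them is a 1,3-dipolar cycloaddition of an azomethine ylide to an alkyne; without exception they pair an azomethine ylide with a terminal alkyne; for each the path counted is the one that bonds the substituted carbon of the alkyne to the substituted carbon end of the dipole and takes the dipole in the form with the group on its substituted carbon end trans to its N-methyl group; their size: 8 to 11 non-hydrogen atoms in all. A barrier counts from the separated molecules; all energies are electronic, at ωB97M-V/def2-TZVP//B3LYP-D3(BJ)/def2-SVP in the gas phase. Eight of ten barriers of the card lie between -1.0 kcal/mol and 3.8 kcal/mol; the median is 1.0 kcal/mol; where a barrier bears a minus sign the saddle point lies below the separated molecules. With each member left out in turn, the median of the others misses its barrier by 1.9 kcal/mol on the mean and comes within two kcal/mol for 58% of them. Estimated from the other members alone, this reaction's barrier is 1.1 kcal/mol. This reaction's barrier from the calculation itself is 0.7 kcal/mol. Against the card's middle eight tenths this barrier lies inside the span. The estimate missed by 0.4 kcal/mol, too high; that is smaller than the card's mean error of 1.9 kcal/mol. The two forming bonds go by length on the card: the shorter of each reaction with the shorter ones, the longer with the longer; at the saddle point, the shorter forming bond (C3-C8 here) spans 2.29 Å to 2.53 Å over the card's middle eight tenths, is estimated at 2.44 Å and calculated at 2.52 Å; the longer forming bond (C9-C7 here) spans 2.52 Å to 2.72 Å over the card's middle eight tenths, is estimated at 2.60 Å and calculated at 2.72 Å.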